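`C[C:4](C)([C:6](N)=O)[CH2:5]N`

Two methyl groups sit on C4, which stands between C6, the carbon of a primary amide, and C5, a methylene carbon with a primary amino group, in `C[C:4](C)([C:6](N)=O)[CH2:5]N>>C[C:4](C)=[CH:5]N.N[CH:6]=O`. The steps classed with this one are steps that start from one molecule, taken from two public data sets and computed anew; they share one pattern of bonds with it: a carbon-hydrogen bond forms, a carbon-carbon bond breaks, a carbon-hydrogen bond breaks and a carbon-carbon single bond becomes a double bond. The class takes in which changing bonds share an atom and leaves out all else in a structure; in size the members go up to 10 non-hydrogen atoms. The starting material is one open-chain molecule, an amide that also carries a primary amine, with C4 as a quaternary carbon between the two groups. C4 holds no hydrogen. C5 bears two hydrogens, and H5 is one of them. C6 bears its amide nitrogen and its oxygen, and C4-C6 is its only bond to carbon. Each nitrogen is drawn with two hydrogens, and no atom carries a formal charge. C5-H5 breaks, C6-H5 forms and C4-C6 breaks, and the one molecule parts into two. C4-C5 rises to a double bond. At the saddle point C4, C5, H5 and C6 form a ring of four atoms. New in the enamine `C[C:4](C)=[CH:5]N` is that double bond, with two methyl groups on C4 and the amino group and one hydrogen on C5; new in formamide `N[CH:6]=O` is the former H5 on C6, beside the nitrogen and the oxygen. On geometries from B3LYP-D3(BJ)/def2-SVP throughout: electronic energies in the gas phase, with barriers from the minimum at the reactant end of the path. This step's barrier reads 78.0 kcal/mol at B3LYP-D3(BJ)/def2-SVP and 80.7 kcal/mol at ωB97M-V/def2-TZVP, a move by +2.7 kcal/mol. Of its class 309 steps are computed alike: for them that move has a median of +2.7 kcal/mol, and eight of ten lie between +0.1 kcal/mol and +5.4 kcal/mol: this step lies inside that span. For a next step computed alike expect the barrier at ωB97M-V/def2-TZVP within 2.7 kcal/mol of its barrier at B3LYP-D3(BJ)/def2-SVP plus the class's median: eight of ten or more of the counted steps lay inside. This step itself: 78.0 kcal/mol at B3LYP-D3(BJ)/def2-SVP against 80.7 kcal/mol at ωB97M-V/def2-TZVP, 2.7 kcal/mol apart; with the median added 80.7 kcal/mol, 0.0 kcal/mol apart: within the allowance. This step is one of the 309 steps counted.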